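In `CC(C)C1(C)CC[C:9](=[O+:4][O-:8])[CH2:3]C1>>CC(C)[C@]1(C)CC[C:9]([O:4][OH:8])=[CH:3]C1` the bonds to make and break are H3-O8, which forms, and H3-C3, which breaks. As drawn, from left to right, this step is a 1,4-shift of a hydrogen from the syn alkyl group of a carbonyl oxide to its end oxygen. The reactant is a carbonyl oxide built on a cyclohexane ring. Its ring carbon C9 carries no hydrogen: it is bonded to two ring methylene groups, one of which is C3, and it is double-bonded to O4. O4 has the formal positive charge and is also bonded to O8, the end oxygen, which has the formal negative charge and bears nothing else. C3 holds H3 and a second hydrogen, and its remaining bond leads to a further methylene group of the ring. The ring carbon opposite C9 bears a methyl group and an isopropyl group. In the step, C9-O4 drops to a single bond and C3-C9 rises to a double bond. The product is a cyclohexene carrying a hydroperoxide group: C9 now bears the chain of O4, O8 and H3, C3 bears one hydrogen, and neither oxygen has a formal charge. Harmonic frequencies, geometries and energies all come from B3LYP-D3(BJ)/def2-SVP; an ideal gas, 1 atm, 298.15 K; both barriers are heights above the reactant at its lowest located minimum; throughout this class one molecule passes through the saddle point. Zero-point energy, thermal enthalpy and entropy all change on the way up; the first two changes, and minus the temperature times the third, make the electronic barrier a free energy of activation. -1.8 kcal/mol: that is the correction of this step, whose barrier is 14.7 kcal/mol in electronic energy and 12.9 kcal/mol in free energy. The class is counted over 63 steps: their median correction is -2.4 kcal/mol, and four in five of them fall between -3.4 kcal/mol and -2.0 kcal/mol; the step told here lies over that range. To estimate a further step of this class, take 2.4 kcal/mol off its electronic barrier and expect to be within 1.0 kcal/mol, as for at least four in five counted steps. The rule's answer for this step is 12.3 kcal/mol, the calculated barrier 12.9 kcal/mol; they part by 0.6 kcal/mol: inside the margin; the margin is the greater distance from the median to an end of the range, so a step past the end nearer the median may still fall inside it.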